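`C[CH:9]=[CH2:1].NC(O)(O)[N:7]=[CH2:3]`

Six atoms make up the ring at the saddle point of this step, and they run in this order: C1, H1, C3, N7, H9, C9, and back to C1. Two molecules supply them, `[CH2:1]=[CH:9]C` and `[CH2:3]=[N:7]C(N)(O)O`.

What does each partner bring to that ring? In `[CH2:1]=[CH:9]C`, C1 and C9 are the two carbons of the double bond. C1 carries H1, while C9 carries H9 and a methyl group. In `[CH2:3]=[N:7]C(N)(O)O`, C3 is a methylene end double-bonded to N7, and N7 is attached to a carbon with an amino group and two hydroxyl groups.

Which bonds change? H1 moves from C1 to C3, and H9 moves from C9 to N7. So C1-H1 and C9-H9 break, while C3-H1 and N7-H9 form. C9-C1 rises to a triple bond, and C3-N7 drops to a single bond. The products are `C#CC` and `CNC(N)(O)O`.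

Where does the geometry of this saddle point come from? The saddle point and the minima on both sides were optimised at B3LYP-D3(BJ)/def2-SVP, and every other level here is a single point on those geometries.

What does a change of level do to the barrier of this one step? For the energies that come, the level is B3LYP-D3(BJ)/def2-SVP in the gas phase and the energies are given in electronic energy, unless something else is named; a barrier is counted from the separated molecules. Two other levels stand beside the geometry's own. Going from B3LYP-D3(BJ)/def2-SVP to M06-2X/def2-TZVP//B3LYP-D3(BJ)/def2-SVP, in electronic energy in the gas phase, raises the barrier, counted from the separated molecules, by 6.2 kcal/mol. The other shift comes next. Going from B3LYP-D3(BJ)/def2-SVP to ωB97M-V/def2-TZVP//B3LYP-D3(BJ)/def2-SVP, in electronic energy in the gas phase, raises the barrier, counted from the separated molecules, by 8.6 kcal/mol.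

How high is the barrier itself at each of the three levels? On the geometries optimised at B3LYP-D3(BJ)/def2-SVP, the saddle point's and those of the minima on both sides, the barrier in electronic energy above the separated molecules in the gas phase comes to 49.8 kcal/mol at B3LYP-D3(BJ)/def2-SVP, 56.0 kcal/mol at M06-2X/def2-TZVP and 58.4 kcal/mol at ωB97M-V/def2-TZVP.

What energy separates the two sides of the reaction, with the reactants `C=CC` and `C=NC(N)(O)O` on one side and the products `C#CC` and `CNC(N)(O)O` on the other? The calculation arrives at a reaction energy of 17.1 kcal/mol in electronic energy between the separate, relaxed molecules of the two sides at B3LYP-D3(BJ)/def2-SVP in the gas phase. Next comes a reaction energy of 12.2 kcal/mol in electronic energy between the separate, relaxed molecules of the two sides at M06-2X/def2-TZVP//B3LYP-D3(BJ)/def2-SVP in the gas phase. The third level brings a reaction energy of 14.6 kcal/mol in electronic energy between the separate, relaxed molecules of the two sides at ωB97M-V/def2-TZVP//B3LYP-D3(BJ)/def2-SVP in the gas phase.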